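We start with the bonds that have to be made and broken in `C[C:1]1=[CH:3][CH2:5][CH2:13][CH:7]=[C:9]1c1cccnc1.[CH:8]#[CH:6]>>C[c:1]1[cH:3][cH:5][cH:13][cH:7][c:9]1-c1cccnc1.[CH2:8]=[CH2:6]`. H5-C8 and H13-C6 form; H5-C5 and C13-H13 break. As drawn, from left to right, this step is a transfer of two hydrogens from a cyclohexadiene to an alkyne, drawn as one step. C5 and C13 are the two methylene carbons of the six-membered ring, and they are bonded to each other. C8 and C6 are the two carbons of the alkyne, and each of them takes one hydrogen: the former H5 on C8, the former H13 on C6. The ring carries a methyl group on C1 and a pyridine ring on C9. It keeps all six of its carbons and both of these groups, and on the right it is drawn as a benzene ring. C8-C6 is a triple bond on the left and a double bond on the right.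

Now we ask for the height of this saddle point. The saddle point and the minima on both sides are optimised at B3LYP-D3(BJ)/def2-SVP, and every other level here is a single point on those geometries. How high is the barrier at the level of the geometry? What does each other level give on the same structures? And how far from the first number does each of those stand? Unless the sentence names something else, read every energy as electronic energy at B3LYP-D3(BJ)/def2-SVP in the gas phase and every barrier as measured from the separated molecules.

At the level of the geometry, the calculation gives a barrier of 23.5 kcal/mol above the separated molecules, in electronic energy at B3LYP-D3(BJ)/def2-SVP in the gas phase. A single point with another basis set carries a barrier of 25.4 kcal/mol above the separated molecules, in electronic energy at B3LYP-D3(BJ)/6-31G(d)//B3LYP-D3(BJ)/def2-SVP in the gas phase. A third basis set brings a barrier of 27.2 kcal/mol above the separated molecules, in electronic energy at B3LYP-D3(BJ)/def2-TZVP//B3LYP-D3(BJ)/def2-SVP in the gas phase. We now change the functional and keep the basis set of the geometry, which yields a barrier of 28.5 kcal/mol above the separated molecules, in electronic energy at ωB97X-D/def2-SVP//B3LYP-D3(BJ)/def2-SVP in the gas phase. That functional paired with a different basis set has a barrier of 31.8 kcal/mol above the separated molecules, in electronic energy at ωB97X-D/6-311+G(d,p)//B3LYP-D3(BJ)/def2-SVP in the gas phase.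

Now the reaction energies, taken in the same order. The level of the geometry has a -54.8 kcal/mol reaction energy between the separate, relaxed molecules of the two sides, in electronic energy at B3LYP-D3(BJ)/def2-SVP in the gas phase. The second basis set has a -55.7 kcal/mol reaction energy between the separate, relaxed molecules of the two sides, in electronic energy at B3LYP-D3(BJ)/6-31G(d)//B3LYP-D3(BJ)/def2-SVP in the gas phase. The third has a -53.7 kcal/mol reaction energy between the separate, relaxed molecules of the two sides, in electronic energy at B3LYP-D3(BJ)/def2-TZVP//B3LYP-D3(BJ)/def2-SVP in the gas phase. The other functional has a -52.9 kcal/mol reaction energy between the separate, relaxed molecules of the two sides, in electronic energy at ωB97X-D/def2-SVP//B3LYP-D3(BJ)/def2-SVP in the gas phase. Its pairing with a different basis set has a -50.5 kcal/mol reaction energy between the separate, relaxed molecules of the two sides, in electronic energy at ωB97X-D/6-311+G(d,p)//B3LYP-D3(BJ)/def2-SVP in the gas phase.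

We now set each barrier beside the one at the level of the geometry. For the second basis set, with B3LYP-D3(BJ)/def2-SVP as the reference, B3LYP-D3(BJ)/6-31G(d)//B3LYP-D3(BJ)/def2-SVP gives a barrier, counted from the separated molecules, that is 1.9 kcal/mol higher, in electronic energy in the gas phase. For the third, with B3LYP-D3(BJ)/def2-SVP as the reference, B3LYP-D3(BJ)/def2-TZVP//B3LYP-D3(BJ)/def2-SVP gives a barrier, counted from the separated molecules, that is 3.7 kcal/mol higher, in electronic energy in the gas phase. For the other functional on the basis set of the geometry, with B3LYP-D3(BJ)/def2-SVP as the reference, ωB97X-D/def2-SVP//B3LYP-D3(BJ)/def2-SVP gives a barrier, counted from the separated molecules, that is 5.0 kcal/mol higher, in electronic energy in the gas phase. And for its pairing with a different basis set, with B3LYP-D3(BJ)/def2-SVP as the reference, ωB97X-D/6-311+G(d,p)//B3LYP-D3(BJ)/def2-SVP gives a barrier, counted from the separated molecules, that is 8.3 kcal/mol higher, in electronic energy in the gas phase.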